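The forecaster could see the structures and which bonds change. It could see the level and the medium too. It could see no number of the calculation. I start where it started, with the drawing.

Here is the step: `COC[C:5](=[O:8])[CH:6]=[C:1]=[O:4].C[C:7](C(F)(F)F)=[O:9]>>COC[C:5]1=[CH:6][C:1](=[O:4])[O:9][C@@:7](C)(C(F)(F)F)[O:8]1`

As drawn, from left to right, this step is a [4+2] cycloaddition of an alpha-oxoketene with a carbonyl compound to a 1,3-dioxin-4-one.

Partner A is `COC[C:5](=[O:8])[CH:6]=[C:1]=[O:4]`, which bears C1, O4, C5, C6 and O8, and partner B is `C[C:7](=[O:9])C(F)(F)F`, which bears C7 and O9.

I read the atoms off one at a time. In partner A, O8 is bonded to C5, C5 is joined to C6, and C6 is joined to C1, which carries O4. That makes a chain of four atoms from O8 to C1. C5 also carries the methoxymethyl group. In partner B, O9 is double-bonded to C7, and C7 carries a methyl group and a trifluoromethyl group.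

Two bonds must form: O8-C7 and C1-O9. No bond breaks as drawn. C5-C6 rises to a double bond. O8-C5 drops to a single bond. C6-C1 drops to a single bond. C7-O9 drops to a single bond as well. The product carries a six-membered ring. I commit to that drawing and move on.

Now the forecaster's reasoning. The forecaster reasoned that the two new bonds would form out of step. It reasoned that the ketene carbon C1 would be a very hard electrophile. It expected O9 to attack C1 readily. The forecaster thought the trifluoromethyl group would make C7 strongly electrophilic. It expected O8 to close onto C7 with little resistance once O9 had engaged C1. So it expected C1-O9 to be well advanced at the transition state. It expected O8-C7 to be still long there.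

The forecaster thought the barrier would come from the loss of translational and rotational freedom. It expected a further cost from bending the ketene and pyramidalizing C7. It expected the electronic step itself to be cheap. The forecaster reasoned that one bond largely made and another hardly started would average to something intermediate. So it judged the transition state central.

I now open the calculation and take the lengths one bond at a time. I start with O8-C7. The saddle point shows an O8-C7 distance of 2.02 Å at the transition state. The forecast of 2.30 Å for O8-C7 was 0.28 Å too long.

I write that down and turn to C1-O9. The calculation finds a C1-O9 distance of 2.03 Å. The forecast of 1.80 Å for C1-O9 was 0.23 Å too short.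

Side by side, O8-C7 at the transition state, 2.02 Å, and C1-O9, 2.03 Å, are about the same. Where do these two distances end up? The path closes with an O8-C7 distance of 1.43 Å at the product end of the path and a C1-O9 distance of 1.40 Å.

Now I need energies, and I fix the convention for them. Barriers are counted from the separated molecules; unless something else is named they are given in free energy (low modes after Grimme, 1 M), in the gas phase, at ωB97X-D/def2-TZVP//B3LYP-D3(BJ)/def2-SVP.

What does it cost to bend the two molecules into place? The electronic distortion energy of partner A at B3LYP-D3(BJ)/def2-SVP in the gas phase, 14.6 kcal/mol, is larger than that of partner B, 6.6 kcal/mol. What do the bent molecules get back from each other? The computed answer is an electronic interaction energy of -23.8 kcal/mol between the two distorted partners at the transition state at B3LYP-D3(BJ)/def2-SVP in the gas phase.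

Now the climb itself. The step has a barrier of 20.8 kcal/mol in free energy (low modes after Grimme, 1 M) above the separated molecules at ωB97X-D/def2-TZVP//B3LYP-D3(BJ)/def2-SVP in the gas phase. The blind forecast of 24.0 kcal/mol for the barrier in free energy (low modes after Grimme, 1 M) above the separated molecules at ωB97X-D/def2-TZVP//B3LYP-D3(BJ)/def2-SVP in the gas phase was 3.2 kcal/mol too high.

Where does the step end? Its overall balance is a reaction energy in free energy (low modes after Grimme, 1 M) between the separate, relaxed molecules of the two sides at ωB97X-D/def2-TZVP//B3LYP-D3(BJ)/def2-SVP in the gas phase that comes to -6.7 kcal/mol.

Next I look at the orbitals. Which pair of frontier orbitals stands closer? The gap from the HOMO of partner B to the LUMO of partner A at B3LYP-D3(BJ)/def2-SVP, 6.2 eV, is larger than the gap from the HOMO of partner A to the LUMO of partner B at B3LYP-D3(BJ)/def2-SVP, 5.2 eV.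

Has charge moved between the partners? I need a definition for that. By bond order is meant the Wiberg bond order in the IAO basis, by charge the IAO charge, at B3LYP-D3(BJ)/def2-SVP. Partner A has given up 0.04 e of charge at the transition state, and partner B has taken up 0.04 e of charge at the transition state. I check one atom on each side. In partner B, I compare O9 with a charge of -0.38 e at the reactant end of the path and O9 with a charge of -0.43 e at the transition state. In partner A, I compare O8 with a charge of -0.47 e at the reactant end of the path and O8 with a charge of -0.43 e at the transition state.

Last question: how far have the bonds come? Among the bonds of partner A, the calculation has a bond order of 1.27 for C5-C6, a bond order of 1.55 for O8-C5 and a bond order of 1.41 for C6-C1. In partner B, I find a bond order of 1.59 for C7-O9. For the forming bonds, the bond order of O8-C7 at the transition state, 0.27, and that of C1-O9, 0.24, are about the same. O8-C7 stands at 27% of its change in bond order at the transition state, and C1-O9 stands at 24% of its change in bond order. On average the two forming bonds stand at 26% of their change in bond order. The blind forecast that the transition state would be central does not hold: the transition state is early.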